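`COc1cccc[c:4]1[O:9][C:6](SC)=[S:2]>>COc1cccc[c:4]1[S:2][C:6](SC)=[O:9]`

`CS[C:6](=[S:2])[O:9][c:4]1ccccc1-c1cccc(C#N)c1>>CS[C:6]([S:2][c:4]1ccccc1-c1cccc(C#N)c1)=[O:9]`

Each of the two reactions drawn here, read from left to right, is a 1,3 shift of an aryl group from oxygen to sulfur in O-aryl thiono compounds.

The single change between the two structures is the group on the ring carbon next to C4: the methoxy member carries a methoxy group there, the 3-cyanophenyl member a 3-cyanophenyl group. Everything else in the two reactants is the same. A benzene ring is bonded through C4 to O9; O9 is bonded to C6, the thiocarbonyl carbon; C6 bears S2 by a double bond and a methylthio group by a single bond. In both reactions C4-S2 forms and C4-O9 breaks, and the aryl ring passes from oxygen to sulfur while C6 stays bonded to both O9 and S2. O9-C6 rises to a double bond, and C6-S2 drops to a single bond. The methylthio group stays on C6 throughout. The changed group stands on neither of the atoms C4, O9 and S2: its ring carbon is a direct neighbour of C4. In the methoxy member an oxygen atom links that ring carbon to a methyl group. In the 3-cyanophenyl member that ring carbon is bonded directly to a second benzene ring, and the cyano group sits on this outer ring at the meta position, further off from C4. Each product has C4 bonded to S2 and S2 bonded to C6, and C6 bears O9 as a carbonyl oxygen and the methylthio group.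

The energies in both media rest on the geometries optimised in the gas phase; the two barriers have the same kind of zero: the reactant at its lowest located minimum; no lower barrier is named where the two lie within 1.0 kcal/mol; the numbers compared are electronic energies at B3LYP-D3(BJ)/def2-SVP. In the gas phase one finds a barrier of 41.5 kcal/mol for the methoxy member and of 40.1 kcal/mol for the 3-cyanophenyl member; between the two lies a gap of 1.4 kcal/mol, the 3-cyanophenyl member being the lower. In a conductor-like polarizable continuum model of toluene the barrier is 41.9 kcal/mol for the methoxy member and 41.0 kcal/mol for the 3-cyanophenyl member; the gap, 0.9 kcal/mol, is too close to call. Between the gas phase and the conductor-like model of toluene the two barriers move by +0.4 kcal/mol (the methoxy member) and +0.9 kcal/mol (the 3-cyanophenyl member); the gap between the two, counted as the 3-cyanophenyl member's barrier less the methoxy member's, changes from -1.4 kcal/mol to -0.9 kcal/mol, by 0.5 kcal/mol. With 160 pairs of 145 reactions of this class counted, barriers move by 0.2 kcal/mol in the median, gaps by 0.1 kcal/mol, each taken without its sign; in eight of ten pairs the gap moves by 0.3 kcal/mol at most; of the 41 pairs whose gap is called in the gas phase, the order in the conductor-like model of toluene is the same in 33, the reverse in none and too close to call in 8; the class's count takes in this pair too. Turning to a further pair of the class, the estimate of the gap in the conductor-like model of toluene is the gap in the gas phase, to within 0.3 kcal/mol in eight cases of ten; against a gap's 0.1 kcal/mol, a barrier's own median move is 0.2 kcal/mol: twice as much or more; these numbers leave aside how near the continuum model comes to the truth. Here the gap moves by 0.5 kcal/mol, which is beyond the allowance of 0.3 kcal/mol; the pair's order, called in the gas phase, comes too close to call in the conductor-like model of toluene.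

How often such an estimate holds was counted on some computed cases of the class; for further cases it may hold less often.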